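`C/[N:1]=[N+:4](\C)[N-:6]c1cccc(F)c1.FC(F)(F)[C:7]#[CH:3]`

On the board we see a methyl group on N1 and another on N4, the middle nitrogen with the formal positive charge, while N6 has the formal negative charge and a phenyl ring with fluorine meta to N6. On the alkyne, C7 bears the trifluoromethyl group and C3 bears a hydrogen. We write the step as `C/[N:1]=[N+:4](\C)[N-:6]c1cccc(F)c1.FC(F)(F)[C:7]#[CH:3]>>C[N:1]1[N:4](C)[N:6](c2cccc(F)c2)[C:7](C(F)(F)F)=[CH:3]1`. The step drawn here, read from left to right, is a 1,3-dipolar cycloaddition of an azimine to an alkyne. Two bonds form, N1-C3 and N6-C7, and a five-membered ring closes. N1-N4 drops to a single bond, and C3-C7 drops to a double bond.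

What should we expect from these structures? The forecaster reasoned that the azimine would react through its highest occupied orbital. The forecaster thought that the trifluoromethyl group would pull the empty orbital of the alkyne down. It reasoned that this match would ease the climb. The forecaster argued that two new nitrogen-carbon sigma bonds and a double bond would outweigh the lost triple bond and the delocalized pi system of the azimine. It expected repulsion between adjacent nitrogen lone pairs to offset part of that gain. It concluded that the step would run downhill.

Now we need an energy. Energies are given in electronic energy at ωB97M-V/def2-TZVP//B3LYP-D3(BJ)/def2-SVP in the gas phase, unless something else is named, and a barrier is counted from the separated molecules. For the climb to the saddle point, the calculation gives a barrier in electronic energy above the separated molecules at ωB97M-V/def2-TZVP//B3LYP-D3(BJ)/def2-SVP in the gas phase that comes to 8.9 kcal/mol. The blind forecast of 14.0 kcal/mol for the barrier in electronic energy above the separated molecules at ωB97M-V/def2-TZVP//B3LYP-D3(BJ)/def2-SVP in the gas phase came out 5.1 kcal/mol too high.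

Let us now change the kind of energy while we keep the same saddle point. Zero-point energy is the energy that the vibrations of a molecule retain in their lowest state. Including that term, we write down a barrier in electronic energy with zero-point energy above the separated molecules at ωB97M-V/def2-TZVP//B3LYP-D3(BJ)/def2-SVP in the gas phase that comes to 9.8 kcal/mol. Next on the board comes a barrier in enthalpy above the separated molecules at ωB97M-V/def2-TZVP//B3LYP-D3(BJ)/def2-SVP in the gas phase that comes to 9.6 kcal/mol. The free energy brings a barrier in free energy (harmonic, 1 atm) above the separated molecules at ωB97M-V/def2-TZVP//B3LYP-D3(BJ)/def2-SVP in the gas phase that comes to 21.6 kcal/mol. Turning to the low modes, we have a barrier in free energy (low modes after Grimme, 1 atm) above the separated molecules at ωB97M-V/def2-TZVP//B3LYP-D3(BJ)/def2-SVP in the gas phase that comes to 23.0 kcal/mol. For the standard state we note a barrier in free energy (harmonic, 1 M) above the separated molecules at ωB97M-V/def2-TZVP//B3LYP-D3(BJ)/def2-SVP in the gas phase that comes to 19.8 kcal/mol, and beside it a barrier in free energy (low modes after Grimme, 1 M) above the separated molecules at ωB97M-V/def2-TZVP//B3LYP-D3(BJ)/def2-SVP in the gas phase that comes to 21.1 kcal/mol.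

We keep the geometries and change the method. The barrier in electronic energy above the separated molecules in the gas phase, always with the saddle point and the minima on both sides as optimised at B3LYP-D3(BJ)/def2-SVP, comes to 4.1 kcal/mol at B3LYP-D3(BJ)/def2-SVP, 9.4 kcal/mol at B3LYP-D3(BJ)/def2-TZVP, 10.3 kcal/mol at M06-2X/def2-TZVP, 3.1 kcal/mol at PBE0-D3(BJ)/def2-SVP and 8.9 kcal/mol at ωB97M-V/def2-TZVP. We then set each one against the level of the geometry. Set against B3LYP-D3(BJ)/def2-SVP, B3LYP-D3(BJ)/def2-TZVP//B3LYP-D3(BJ)/def2-SVP raises the barrier, counted from the separated molecules, by 5.3 kcal/mol, both in electronic energy in the gas phase. Next, set against B3LYP-D3(BJ)/def2-SVP, M06-2X/def2-TZVP//B3LYP-D3(BJ)/def2-SVP raises the barrier, counted from the separated molecules, by 6.2 kcal/mol, both in electronic energy in the gas phase. The third comparison is this: set against B3LYP-D3(BJ)/def2-SVP, PBE0-D3(BJ)/def2-SVP//B3LYP-D3(BJ)/def2-SVP moves the barrier, counted from the separated molecules, by 1.0 kcal/mol, which counts as about the same, both in electronic energy in the gas phase.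

Continuum media come last on our list. To begin, going from the gas phase to a conductor-like polarizable continuum model of acetonitrile at B3LYP-D3(BJ)/def2-SVP, in electronic energy, raises the barrier, counted from the separated molecules, by 2.3 kcal/mol. Beside that, going from the gas phase to the SMD (solvation model based on density) continuum model of acetonitrile at B3LYP-D3(BJ)/def2-SVP, in electronic energy, raises the barrier, counted from the separated molecules, by 1.3 kcal/mol. We then switch media, and going from the gas phase to a conductor-like polarizable continuum model of toluene at B3LYP-D3(BJ)/def2-SVP, in electronic energy, raises the barrier, counted from the separated molecules, by 1.3 kcal/mol. Finally, going from the gas phase to the SMD (solvation model based on density) continuum model of toluene at B3LYP-D3(BJ)/def2-SVP, in electronic energy, moves the barrier, counted from the separated molecules, by 0.4 kcal/mol, which counts as about the same.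

Where does the step lead? We find a reaction energy of -62.0 kcal/mol in electronic energy between the minima at the two ends of the path at ωB97M-V/def2-TZVP//B3LYP-D3(BJ)/def2-SVP in the gas phase. We also record a reaction energy of -60.4 kcal/mol in electronic energy between the minima at the two ends of the path at B3LYP-D3(BJ)/def2-SVP in the gas phase. The step reaches a reaction energy of -69.6 kcal/mol in electronic energy between the separate, relaxed molecules of the two sides at ωB97M-V/def2-TZVP//B3LYP-D3(BJ)/def2-SVP in the gas phase. The blind forecast of -45.0 kcal/mol for the reaction energy in electronic energy between the separate, relaxed molecules of the two sides at ωB97M-V/def2-TZVP//B3LYP-D3(BJ)/def2-SVP in the gas phase came out 24.6 kcal/mol too high.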